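Which bonds have to be made and broken, and between which labelled atoms? They are read off this reaction: `[CH2:6]=[S+:4][O-:3].C=CC(=O)[CH:7]=[CH2:5]>>C=CC(=O)[C@@H:7]1[CH2:6][S:4][O:3][CH2:5]1`.

As drawn, from left to right, this step is a 1,3-dipolar cycloaddition of a sulfine (a thiocarbonyl oxide) to an alkene.

Which molecules meet? The sulfine `[CH2:6]=[S+:4][O-:3]` is a chain of C6, S4 and O3, with a double bond C6-S4, a formal plus charge on S4 and a formal minus charge on O3. Its partner `C=CC(=O)[CH:7]=[CH2:5]` is divinyl ketone, and C7 and C5 are the two carbons of one vinyl group.

What is made and what is lost? Two bonds form: C6-C7 and O3-C5. C6-S4 drops to a single bond, and C7-C5 drops to a single bond. The product `C=CC(=O)[C@H:7]1[CH2:5][O:3][S:4][CH2:6]1` has a five-membered ring of C7, C6, S4, O3 and C5, with no formal charge on S4 or O3.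

What sits at the reacting atoms? C6 and C5 are methylene ends. C7 carries one hydrogen and the carbonyl group, and it is a stereocentre in the product.

A solvent model enters by single points alone, on the geometries optimised in the gas phase; every barrier is taken from the separated molecules; the level is B3LYP-D3(BJ)/def2-SVP throughout, and the kind of energy is electronic. This step's numbers are for its exo transition state.

This step has a barrier of 6.1 kcal/mol in the gas phase and one of 8.4 kcal/mol in a conductor-like polarizable continuum model of acetonitrile; that makes a shift of +2.3 kcal/mol.

Among the steps counted for the class, 492 in all, this change of medium moves the barrier by +2.5 kcal/mol in the median; +1.2 kcal/mol to +3.6 kcal/mol covers eight of ten steps; this step, itself counted, lies within that span.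

For a further step that belongs to this class, the estimate of the barrier in the conductor-like model of acetonitrile is the value in the gas phase plus 2.5 kcal/mol, in most cases within 1.3 kcal/mol, the farthest that the span runs from its median; no error of a continuum model is in that margin, only the spread of the shift; more than half of the median shift is margin here (1.3 kcal/mol of 2.5 kcal/mol): the direction carries to a further step, the size much less so.

For the step at hand, 6.1 kcal/mol plus 2.5 kcal/mol gives 8.6 kcal/mol; computed in the conductor-like model of acetonitrile, the barrier is 8.4 kcal/mol, a distance of 0.2 kcal/mol, inside the margin; had nothing been added, 2.3 kcal/mol would lie between the two.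

How often such an estimate holds was counted on some computed cases of the class; for further cases it may hold less often.

The def2-SVP basis is too small for the bonds of oxidised sulfur. This step's gas-phase barrier is better taken from ωB97M-V/def2-TZVP, which on the same geometries gives 17.0 kcal/mol.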